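`c1ccc(-c2ccccc2[C:1]2=[CH:7][C:3](=[O:9])[C:8](=[O:4])[O:2]2)nc1`

What has to happen to the bonds of this ring when it gives off carbon monoxide, and what barrier does the calculation give for the step?

The bonds to start from are O2-C8 and C8-C3, the two that break, in the reaction as drawn with its labels: `c1ccc(-c2ccccc2[C:1]2=[CH:7][C:3](=[O:9])[C:8](=[O:4])[O:2]2)nc1>>c1ccc(-c2ccccc2[C:1]([CH:7]=[C:3]=[O:9])=[O:2])nc1.[C-:8]#[O+:4]`. As drawn, from left to right, this step is a loss of carbon monoxide from a furan-2,3-dione to an alpha-oxoketene.

Look at the reactant, `[O:9]=[C:3]1[CH:7]=[C:1](c2ccccc2-c2ccccn2)[O:2][C:8]1=[O:4]`. Its five-membered ring runs C1, C7, C3, C8, O2 and back to C1. C1 and C7 share the one carbon-carbon double bond of the ring. C3 carries O9 as a ketone oxygen, and C8 carries O4 as the carbonyl oxygen of a lactone, joined to the ring oxygen O2. So the ring holds two adjacent carbonyl carbons, C3 and C8. C7 bears one hydrogen. C1 bears the substituent: a benzene ring, and on the benzene carbon next to the point of attachment sits a pyridine ring, linked through the pyridine carbon next to its nitrogen. Neither of these two rings carries a reacting atom, and no bond in them changes.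

Breaking O2-C8 and C8-C3 frees C8 from the ring, with O4 still on it. No bond forms between atoms that were apart. The other changes are changes of order. C8-O4 rises to the triple bond of `[C-]#[O+]`. O2-C1 rises to a double bond, C7-C1 drops to a single bond, and C3-C7 rises to a double bond. In `[O:9]=[C:3]=[CH:7][C:1](=[O:2])c1ccccc1-c1ccccn1` an open chain stands in place of the ring, with a new ketone at C1, which bears O2 and the substituent, and a ketene at C3, which bears O9 and is doubly bonded to C7.

The geometries come from B3LYP-D3(BJ)/def2-SVP; the barriers, electronic energies in the gas phase, count from the reactant at its lowest located minimum. -1.0 kcal/mol: by so much this step's barrier moves from M06-2X/def2-TZVP, 29.3 kcal/mol, to ωB97M-V/def2-TZVP, 28.3 kcal/mol. The class's own record, 219 steps computed alike: a median move of -1.0 kcal/mol, eight of ten from -1.5 kcal/mol to -0.4 kcal/mol: this step lies inside that span. What to allow for on a next step of this class computed alike: 0.6 kcal/mol around the barrier at M06-2X/def2-TZVP with the class's median added, as in eight of ten or more of these steps. For this step the sum is 28.3 kcal/mol and the barrier at ωB97M-V/def2-TZVP 28.3 kcal/mol: 0.0 kcal/mol apart, within the allowance.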